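`O=C[C:5](C=O)=[S+:3][O-:2].c1coc([C:7]#[CH:4])n1`

C5-C7 and O2-C4 have to be made; that much the drawing settles, and nothing beyond it is taken on trust here: `O=C[C:5](C=O)=[S+:3][O-:2].c1coc([C:7]#[CH:4])n1>>O=C[C:5]1(C=O)[S:3][O:2][CH:4]=[C:7]1c1ncco1`. As drawn, no bond breaks outright. C5-S3 drops to a single bond. C7-C4, a triple bond in `C#Cc1ncco1`, is a double bond in `O=CC1(C=O)SOC=C1c1ncco1`. As drawn, from left to right, this step is a 1,3-dipolar cycloaddition of a sulfine (a thiocarbonyl oxide) to an alkyne.

Look at what each atom carries. In `O=C[C:5](C=O)=[S+:3][O-:2]`, C5 bears two aldehyde groups and a double bond to S3; S3 carries the formal positive charge, and O2, bonded to S3 alone, carries the formal negative one. In `[CH:4]#[C:7]c1ncco1`, C4 is the terminal carbon with its hydrogen, and C7 bears a five-membered ring that holds one oxygen and one nitrogen. So C5 ends up bonded to C7 and O2 to C4, while S3 stays between C5 and O2. The chain C5, S3, O2, C4, C7 closes on itself as a new ring of five atoms, with both aldehyde groups on C5 and the other ring on C7.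

Terms come before numbers: unless the sentence names something else, read every energy as electronic energy at B3LYP-D3(BJ)/def2-SVP in the gas phase and every barrier as measured from the complex of the two partners. Likewise, the bond orders are of Wiberg's kind, in the IAO basis.

Take one point on the climb: how far does C5 stand from C7, and O2 from C4? 26% of the way along the stretch of the path in which the bonds change, the electronic energy at B3LYP-D3(BJ)/def2-SVP in the gas phase lies 16.5 kcal/mol above the complex of the two partners; C5-C7 measures 2.47 Å (bond order 0.15), O2-C4 measures 2.10 Å (0.24).

And the top of the climb: where along that stretch does the transition state stand? The transition state is reached at 38% of the stretch of the path in which the bonds change. At that structure the reacting atoms form a ring of five atoms.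

What is its height, and what does a second method say? The calculation gives an 18.2 kcal/mol barrier above the complex of the two partners, in electronic energy at B3LYP-D3(BJ)/def2-SVP in the gas phase. Beside it stands a 26.0 kcal/mol barrier above the complex of the two partners, in electronic energy at ωB97M-V/def2-TZVP//B3LYP-D3(BJ)/def2-SVP in the gas phase.

How far have the two forming bonds come at that structure, going by bond order? At the transition state the two forming bonds stand, on average, at 31% of their change in bond order; under 40% counts as early and over 60% as late, so it is early; the per cent of the stretch measures something else, the place on the way. The path runs in one stage.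

Past the saddle, what do C5-C7 and O2-C4 measure, and where does the energy stand? 97% of the way along the stretch of the path in which the bonds change, the electronic energy at B3LYP-D3(BJ)/def2-SVP in the gas phase lies 35.0 kcal/mol below the complex of the two partners; C5-C7 measures 1.64 Å (bond order 0.90), O2-C4 measures 1.37 Å (1.09). The path goes on beyond the point at 97% of that stretch: the energy there is still 19.0 kcal/mol above the minimum at the product end of the path. Across the whole step the calculation finds a reaction energy of -54.0 kcal/mol between the minima at the two ends of the path, in electronic energy at B3LYP-D3(BJ)/def2-SVP in the gas phase. A basis as small as def2-SVP describes oxidised sulfur poorly. B3LYP-D3(BJ)/def2-SVP puts this step's reaction energy too low: on the same geometries ωB97M-V/def2-TZVP gives -47.9 kcal/mol.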